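How high is the barrier of this step, and how much does that number differ from one level of theory to the next?

Let us begin with the drawing: `F/[CH:1]=[CH:5]/[CH:4]=[CH2:2].Fc1cccc(C[CH:3]=[O:8])c1>>Fc1cccc(C[C@H:3]2[CH2:2][CH:4]=[CH:5][C@@H:1](F)[O:8]2)c1`. In the first molecule, C1 carries a fluorine atom and has a double bond to C5. C5 is bonded to C4, and C4 has a double bond to the methylene end, C2. In the second molecule, C3 is the aldehyde carbon with its double bond to O8, and next to C3 stands a methylene group that bears a benzene ring with a fluorine atom on it.

Now compare the two sides. C2-C3 forms and C1-O8 forms, so C1, C5, C4, C2, C3 and O8 close into a ring. C2-C4, C5-C1 and C3-O8 each drop to a single bond, and C4-C5 rises to a double bond.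

The step drawn here, read from left to right, is a hetero-Diels-Alder reaction of a diene with a heterodienophile.

The saddle point and the minima on both sides were optimised at B3LYP-D3(BJ)/def2-SVP in gas phase. At the saddle point the reacting atoms form a ring of six atoms, and the transition state is endo. Every other level here is a single point on those structures. That leaves three open questions. How high is the saddle point above the separated molecules? How much energy does the step give back? And how far do these numbers shift from level to level?

To begin, energies are given in electronic energy at B3LYP-D3(BJ)/def2-SVP in the gas phase and a barrier is counted from the separated molecules, unless something else is named. The calculation gives a barrier that comes to 15.3 kcal/mol above the separated molecules, in electronic energy at B3LYP-D3(BJ)/def2-SVP in the gas phase. Between the two sides, the step has a -35.6 kcal/mol reaction energy between the separate, relaxed molecules of the two sides, in electronic energy at B3LYP-D3(BJ)/def2-SVP in the gas phase.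

Next comes B3LYP/def2-SVP, which has the basis set of the geometry's own level. What are the two numbers there? The step now faces a barrier that comes to 24.5 kcal/mol above the separated molecules, in electronic energy at B3LYP/def2-SVP//B3LYP-D3(BJ)/def2-SVP in the gas phase. Its two sides are separated by a -28.1 kcal/mol reaction energy between the separate, relaxed molecules of the two sides, in electronic energy at B3LYP/def2-SVP//B3LYP-D3(BJ)/def2-SVP in the gas phase. Going from B3LYP-D3(BJ)/def2-SVP to B3LYP/def2-SVP//B3LYP-D3(BJ)/def2-SVP, in electronic energy in the gas phase, raises the barrier, counted from the separated molecules, by 9.2 kcal/mol.

A different basis set enters with B3LYP/6-31G(d). What do the single points give here? The step has a barrier that comes to 23.7 kcal/mol above the separated molecules, in electronic energy at B3LYP/6-31G(d)//B3LYP-D3(BJ)/def2-SVP in the gas phase. For the two sides there stands a -28.5 kcal/mol reaction energy between the separate, relaxed molecules of the two sides, in electronic energy at B3LYP/6-31G(d)//B3LYP-D3(BJ)/def2-SVP in the gas phase. Going from B3LYP-D3(BJ)/def2-SVP to B3LYP/6-31G(d)//B3LYP-D3(BJ)/def2-SVP, in electronic energy in the gas phase, raises the barrier, counted from the separated molecules, by 8.4 kcal/mol.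

One set of single points remains. What does it give for the same step? The single points yield a barrier that comes to 20.2 kcal/mol above the separated molecules, in electronic energy at M06-2X/def2-TZVP//B3LYP-D3(BJ)/def2-SVP in the gas phase. The two sides come out with a -35.2 kcal/mol reaction energy between the separate, relaxed molecules of the two sides, in electronic energy at M06-2X/def2-TZVP//B3LYP-D3(BJ)/def2-SVP in the gas phase. Going from B3LYP-D3(BJ)/def2-SVP to M06-2X/def2-TZVP//B3LYP-D3(BJ)/def2-SVP, in electronic energy in the gas phase, raises the barrier, counted from the separated molecules, by 4.9 kcal/mol.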